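In `CC(=O)/[CH:8]=[N+:5](/C)[O-:2].CC(=O)[C:1]#[CH:9]>>CC(=O)[C@H:8]1[N:5](C)[O:2][C:1](C(C)=O)=[CH:9]1`, one acetyl group stands on C8 of the nitrone and another on C1 of the alkyne. Next to C8 sits N5, which bears a methyl group and O2 and carries the formal positive charge, while O2 carries the formal negative charge. The remaining substituent on C8 is a hydrogen, and the acetyl group on C8 is drawn trans to the methyl group on N5 across their double bond. In the alkyne, C1 and C9 are joined by the triple bond: C9 is the terminal carbon with its hydrogen, and C1 has the acetyl group in place of one. The nitrone thus reacts at its two ends, C8 and O2, with N5 between them, and the alkyne offers both of its triple-bonded carbons. The drawn product, `CC(=O)[C:1]1=[CH:9][C@@H:8](C(C)=O)[N:5](C)[O:2]1`, shows which ends meet: C8-C9 forms and O2-C1 forms, in the same step. C8-N5 drops to a single bond, and C9-C1 drops to a double bond. The formal charges on N5 and O2 are gone from the product. Its ring has five members, C8, N5, O2, C1 and C9, and the two acetyl-bearing ring carbons, C8 and C1, are separated by C9 on one side and by N5 and O2 on the other. C8 now holds a hydrogen, an acetyl group, N5 and C9, and the product is drawn with one configuration at this carbon. How high is the saddle point on the way there?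

No structure was relaxed in a solvent: each number there rests on single points at the gas-phase geometries and is set against the gas phase; energies are electronic, at B3LYP-D3(BJ)/def2-SVP, the barrier counted from the complex of the two partners; 0.5 kcal/mol or less counts as about the same. The calculation gives this step a barrier of 14.7 kcal/mol in the gas phase. At this saddle point C8, N5, O2, C1 and C9 form a ring of five atoms. In the conductor-like model acetonitrile lowers the barrier by 0.8 kcal/mol and toluene lowers it by 0.4 kcal/mol: the second counts as about the same as in the gas phase. C8 and C1 each keep their acetyl group through the step. In SMD acetonitrile lowers the barrier by 1.2 kcal/mol and toluene lowers it by 0.7 kcal/mol. The conductor-like model and SMD lie within 0.5 kcal/mol of each other in the barrier, for each solvent. Charges are IAO charges. The labelled atoms are C8, N5 and O2 of the nitrone and C1 and C9 of the alkyne, and at them C8-C9 forms, O2-C1 forms, C8-N5 drops to a single bond and C9-C1 drops to a double bond. Signs aside, the labelled atoms bear 0.22 e less charge at the transition state than at the reactant end of the path. Of every 100 steps computed alike whose labelled atoms bear over 0.10 e less charge, signs aside, at the transition state, acetonitrile in the conductor-like model lowers the barrier in 31, leaves it about the same in 36 and raises it in 33: this step is one of the 31 with the lower barrier; in SMD acetonitrile lowers this step's barrier.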